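Which bonds have to be made, and which are lost, in `CC(=O)O/[CH:9]=[CH:3]\[CH:2]=[CH2:4].N#C[C:6]#[CH:1]>>CC(=O)O[C@@H:9]1[CH:3]=[CH:2][CH2:4][C:6](C#N)=[CH:1]1`?

Two bonds have to be made, C4-C6 and C9-C1, and the drawing shows no pair of bonded atoms coming fully apart. The step drawn here, read from left to right, is a Diels-Alder reaction with an alkyne as the dienophile.

Two molecules stand on the left. One, `[CH2:4]=[CH:2]/[CH:3]=[CH:9]\OC(C)=O`, is an open chain of four carbons in the sequence C9, C3, C2, C4, with double bonds at C3-C9 and C4-C2. Its C4 end is a methylene end. Its C9 end carries one hydrogen and the single-bonded oxygen of an acetate ester group, and across C3-C9 that oxygen stands cis to C2. The other, `[CH:1]#[C:6]C#N`, holds the triple bond C6-C1, with one hydrogen on C1 and a cyano group on C6.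

One molecule stands on the right, `CC(=O)O[C@@H:9]1[CH:3]=[CH:2][CH2:4][C:6](C#N)=[CH:1]1`, with a six-membered ring of the carbons C9, C3, C2, C4, C6 and C1. In this ring, C3-C9 drops to a single bond, C4-C2 drops to a single bond, and C2-C3 rises to a double bond. C6-C1 is drawn as a double bond. C4 is a ring methylene joined to C6, which bears the cyano group. C9 keeps its hydrogen and ester oxygen and is the one stereocentre drawn.

The two levels differ in how the energy is computed, not in the structures: the geometries are those of B3LYP-D3(BJ)/def2-SVP; electronic energies in the gas phase are used throughout; a reaction energy is the difference between the separate, relaxed molecules of the two sides. This step's reaction energy reads -57.6 kcal/mol at B3LYP/def2-SVP and -64.6 kcal/mol at B3LYP-D3(BJ)/def2-SVP, a shift of -7.0 kcal/mol. Within the class, over 121 counted steps, the median shift is -8.6 kcal/mol and eight of ten fall between -10.8 kcal/mol and -6.9 kcal/mol; this step is among those counted and lies inside that span. Given a further step of the class, take 8.6 kcal/mol off the value at B3LYP/def2-SVP, and the result estimates that step's reaction energy at B3LYP-D3(BJ)/def2-SVP, with a margin of 2.2 kcal/mol, that span's farthest reach from its median; what the margin covers is the shift's spread among the counted steps, not the error of either level. Applied to this step, the rule turns -57.6 kcal/mol into -66.2 kcal/mol (less 8.6 kcal/mol); the value computed at B3LYP-D3(BJ)/def2-SVP is -64.6 kcal/mol, a gap of 1.6 kcal/mol, inside the margin.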